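I start with what stays the same. The partner in both reactions is `CCS(=O)(=O)C#N`, an ethyl sulfone that carries a cyano group. The other molecule in both has an azide chain, three nitrogens in a row. The step stays too. Here it is for the methoxymethyl member: `COC[N:4]=[N+:1]=[N-:6].CCS(=O)(=O)[C:5]#[N:7]>>CCS(=O)(=O)[c:5]1[n:4](COC)[n:1][n:6][n:7]1`. I read the labels off. N4 is the azide nitrogen that holds the group, N1 is the middle one, N6 is the terminal one. C5 is the nitrile carbon and N7 is the nitrile nitrogen. Two bonds form, N4-C5 and N6-N7. The ring that closes has five atoms: C5, N4, N1, N6, N7. That much I can draw for both.

Now the change. It is the group on N4. In `COC[N:4]=[N+:1]=[N-:6]` N4 carries methoxymethyl, joined through a methylene carbon. In `[N-:6]=[N+:1]=[N:4]c1c(F)c(F)c(F)c(F)c1F` N4 carries pentafluorophenyl, joined through a ring carbon. Nothing else differs. N4 gains a bond in this step, and the group sits right on it. N6 lies two bonds away from N4, with N1 between them. I write down what is open. What happens to the barrier? What happens to each forming bond at the transition state? How evenly do the two bonds change? Where does the step end?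

The barrier comes first. Unless the sentence names something else, read every energy as electronic energy at ωB97M-V/def2-TZVP on geometries from B3LYP-D3(BJ)/def2-SVP in the gas phase and every barrier as measured from the separated molecules. In the calculation, from the pentafluorophenyl member to the methoxymethyl member the barrier in electronic energy above the separated molecules at ωB97M-V/def2-TZVP//B3LYP-D3(BJ)/def2-SVP in the gas phase goes down by 1.7 kcal/mol, from 15.8 kcal/mol to 14.1 kcal/mol.

I commit to that and turn to the structures. Bond orders are Wiberg bond orders in the IAO basis, at B3LYP-D3(BJ)/def2-SVP. The transition state is early in both members. The group stands on N4. The bond to ask about next is N4-C5. The methoxymethyl member has 1.84 Å for N4-C5 and 2.34 Å for N6-N7 at the transition state of the methoxymethyl member. The pentafluorophenyl member has 1.86 Å for N4-C5 and 2.27 Å for N6-N7 at the transition state of the pentafluorophenyl member. The two members are about the same in the N4-C5 distance and the mean share of their change in bond order that the two forming bonds have made, all at the transition state.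

Then I move along the azide to N6, the atom two bonds from the group. The bond there is N6-N7. In the optimised structures, N6-N7 at the transition state of the pentafluorophenyl member, 2.27 Å, is shorter than that bond at the transition state of the methoxymethyl member, 2.34 Å. Now the evenness of the two bonds. Computed side by side, the synchronicity at the transition state of the methoxymethyl member, 0.70, is smaller than that at the transition state of the pentafluorophenyl member, 0.76.

The step ends in the five-membered ring in both members. For those end points the calculation has that the reaction energy in electronic energy between the separate, relaxed molecules of the two sides at ωB97M-V/def2-TZVP//B3LYP-D3(BJ)/def2-SVP in the gas phase for the methoxymethyl member, -39.3 kcal/mol, is lower than that for the pentafluorophenyl member, -36.2 kcal/mol. I go back to the barriers once. The calculation also finds that the barrier in electronic energy above the separated molecules at B3LYP-D3(BJ)/def2-SVP in the gas phase for the pentafluorophenyl member, 8.6 kcal/mol, is higher than that for the methoxymethyl member, 5.0 kcal/mol.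

Does the barrier go along with the N6-N7 distance at the transition state? In this pair the lower barrier in electronic energy above the separated molecules at ωB97M-V/def2-TZVP//B3LYP-D3(BJ)/def2-SVP in the gas phase goes with the longer N6-N7 distance at the transition state.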